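In `C[NH:7]C.C#[C:3][CH:2](C)C>>C[N:7](C)[CH:2](C)C.C#[CH:3]`, C3-H7 and C2-N7 have to form, and N7-H7 and C2-C3 have to break. The bonds that change in this step: a carbon-hydrogen bond forms, a carbon-nitrogen bond forms, a carbon-carbon bond breaks and a hydrogen-nitrogen bond breaks; the members of its class, steps that start from two molecules, drawn from a public data set and recomputed here, share this pattern. The sorting looks at the changing bonds and at which of them share an atom, at nothing beyond in the molecules; the members hold up to 10 non-hydrogen atoms.

What does the amine bring to these bonds? The molecule is dimethylamine, `C[NH:7]C`: N7 carries two methyl groups and H7, the one hydrogen on this nitrogen. Neither starting molecule bears a formal charge as drawn.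

And the other molecule? It is a terminal alkyne, `C#[C:3][CH:2](C)C`. C3 is the inner carbon of the triple bond, and the other alkyne carbon is unlabelled and carries one hydrogen. C2, bonded to C3, holds one hydrogen and two methyl groups: it is the central carbon of an isopropyl group attached to the alkyne.

Which atoms take part at the saddle point? The reacting atoms C2, C3, H7 and N7 form a ring of four atoms there, with N7 and H7 coming from the amine and C2 and C3 from the alkyne.

What is new on the product side? N7 now bears C2 in place of H7, and the amine `C[CH:2](C)[N:7](C)C` is tertiary, with an isopropyl group beside its two methyl groups. C3 now bears the former H7 in place of C2, and the alkyne has become acetylene, `C#C`.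

The geometries come from B3LYP-D3(BJ)/def2-SVP; the barriers, electronic energies in the gas phase, count from the separated molecules. This step's barrier reads 96.2 kcal/mol at M06-2X/def2-TZVP and 93.8 kcal/mol at ωB97M-V/def2-TZVP, a move by -2.4 kcal/mol. Of its class 90 steps are computed alike: for them that move has a median of +0.6 kcal/mol, and eight of ten lie between +0.1 kcal/mol and +1.1 kcal/mol: this step lies under the lower end of that span. The barrier at ωB97M-V/def2-TZVP of a next step computed alike is estimated by its barrier at M06-2X/def2-TZVP with the class's median added, give or take 0.5 kcal/mol: it held in eight of ten or more of these steps. With nothing added this step's barriers at M06-2X/def2-TZVP and at ωB97M-V/def2-TZVP lie 2.4 kcal/mol apart; once the median is added the distance is 3.0 kcal/mol (the sum: 96.8 kcal/mol): outside the allowance; here the barrier at M06-2X/def2-TZVP taken as it is lies nearer than the sum. This step belongs to the 90 steps counted.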